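The reactant is an open-chain molecule in which an acetyl group and a primary amide group stand on the two ends of one carbon-carbon double bond, with a methyl group on the same alkene carbon as the acetyl group: `C[C:5](=O)/[C:9](C)=[CH:7]\[C:3](N)=O>>C[C:5](=O)[C:3](N)=O.C[C:9]#[CH:7]`. What changes in this step is this: a carbon-carbon bond forms, two carbon-carbon bonds break and a carbon-carbon double bond becomes a triple bond; the class of this step holds steps that start from one molecule, taken from a public data set and computed anew, that share one pattern of such changes with it. The sorting looks at the changing bonds and at which of them share an atom, at nothing beyond in the molecule; the members hold up to 10 non-hydrogen atoms. The double bond of the reactant joins C9 and C7. C9 bears a methyl group and the acetyl group, whose carbonyl carbon is C5; C5 carries a methyl group and its oxygen. C7 bears one hydrogen and the amide group, whose carbonyl carbon is C3; C3 carries the amino group and its oxygen. C3 and C5 are unbonded in the reactant and stand at the two ends of the chain C5, C9, C7, C3. In this step C3-C7 breaks and C5-C9 breaks, each a single bond from a carbonyl carbon to an alkene carbon. C3-C5 forms between the two carbonyl carbons, and C9-C7 rises to a triple bond. At the saddle point the reacting atoms C3, C5, C7 and C9 form a ring of four atoms. The amide carbon and the acetyl carbon are neighbours in `CC(=O)C(N)=O`, a molecule with two adjacent carbonyl groups, and `[CH:7]#[C:9]C` carries the triple bond, with the methyl group on C9 and the hydrogen on C7. In this class one molecule passes through the saddle point; its barriers here are measured from the minimum at the reactant end of the path, at B3LYP-D3(BJ)/def2-SVP, gas phase, on that level's own geometries and harmonic frequencies. Zero-point energy is what a molecule's vibrations keep at absolute zero; a barrier takes in its change from starting point to saddle point. This step's barrier goes from 97.0 kcal/mol in electronic energy to 93.8 kcal/mol with zero-point energy: by -3.2 kcal/mol. 52 of this class's steps give a median correction of -3.4 kcal/mol; their middle four fifths span -3.9 kcal/mol to -2.8 kcal/mol; the step told here lies inside that range. An estimate for a further step of the class: its electronic barrier with 3.4 kcal/mol taken off, give or take 0.6 kcal/mol; at least four counted steps in five bear that out. The rule's answer for this step is 93.6 kcal/mol, the calculated barrier 93.8 kcal/mol; they part by 0.2 kcal/mol: inside the margin.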